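The bond to be made in `N[c:4]1o[cH:7][c:1](O)[c:2]1O>>N[C:4]12O[CH:7]1[C:1](O)=[C:2]2O` is C4-C7, between the two ring carbons that flank the ring oxygen. Sorted by what happens to the bonds, this step stands with steps that start from one molecule, from a public data set, recomputed at one level, in which likewise a carbon-carbon bond forms, an aromatic carbon-carbon bond becomes a double bond, two aromatic carbon-carbon bonds become single bonds and two aromatic carbon-oxygen bonds become single bonds. The sorting looks at the changing bonds and at which of them share an atom, at nothing beyond in the molecule; the members hold up to 10 non-hydrogen atoms.

Which molecule starts the step? A furan: a five-membered aromatic ring that runs C4, oxygen, C7, C1, C2 and closes back on C4.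

What sits on these atoms? C4 bears an amino group, C7 a hydrogen, C1 and C2 one hydroxy group each.

How do the carbon-carbon bonds of the ring change? C4-C2 drops to a single bond, C1-C7 drops to a single bond, and C2-C1 rises to a double bond.

What does the product hold that is new? C4-C7 is shared by two new rings: a three-membered ring of C4, C7 and the oxygen, and a four-membered ring of C4, C7, C1 and C2. C4 now bears the amino group, the oxygen, C2 and C7. C7 bears its hydrogen, the oxygen, C1 and C4. The two hydroxy groups stand on the two ends of the new double bond.

The two barriers are taken from the minimum at the reactant end of the path; one level serves throughout, B3LYP-D3(BJ)/def2-SVP in the gas phase, for geometries and harmonic frequencies too; in this class one molecule passes through the saddle point. A barrier with zero-point energy is the electronic barrier plus the change in the energy that vibrations retain at absolute zero. A correction of -1.7 kcal/mol leads from this step's barrier of 76.2 kcal/mol in electronic energy to 74.5 kcal/mol with zero-point energy. The class is counted over 57 steps: their median correction is -2.8 kcal/mol, and four in five of them fall between -3.2 kcal/mol and -2.1 kcal/mol; the step told here lies over that range. On a further step of the class take 2.8 kcal/mol off the electronic barrier and keep a margin of 0.7 kcal/mol: that held in at least four of five counted steps. Checked on this step itself: 73.4 kcal/mol from the rule, 74.5 kcal/mol from the calculation, a distance of 1.1 kcal/mol, outside the margin.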